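Which bonds are new and which are gone between the two sides of `[CH:4]#[N+:8][CH2-:2].C/[N:6]=[CH:1]/CCC#N>>C[N:6]1[CH2:2][N:8]=[CH:4][C@@H:1]1CCC#N`? On the left, the nitrile ylide `[CH:4]#[N+:8][CH2-:2]` has one hydrogen on C4 and two hydrogens on the methylene end C2, with N8 between them; N8 bears the formal positive charge and C2 the formal negative charge. The imine `C/[N:6]=[CH:1]/CCC#N` has a methyl group on N6 and, on C1, one hydrogen and a chain of two methylene groups ending in a cyano group; the methyl group and the chain are drawn on opposite sides of the imine double bond. As drawn, from left to right, this step is a 1,3-dipolar cycloaddition of a nitrile ylide to an imine. The right side is one neutral molecule, `C[N:6]1[CH2:2][N:8]=[CH:4][C@@H:1]1CCC#N`, with a five-membered ring. Two bonds are new. C4-C1 forms, joining the end of the ylide that bears one hydrogen to the imine carbon that bears the chain. C2-N6 forms, joining the methylene end of the ylide to the imine nitrogen. C1-N6 drops to a single bond, and the triple bond of the ylide appears on the right as a double bond between the same carbon and nitrogen. None of the drawn bonds breaks. The formal charges on N8 and C2 are gone on the right side. C1 is drawn there as a stereocentre with one defined configuration. The geometries, the harmonic frequencies and the energies all come from one level, B3LYP-D3(BJ)/def2-SVP in the gas phase; each reaction energy is the difference between the separate, relaxed molecules of the two sides: what the product side has, less what the reactant side has; in this class two molecules become one; free energies are for ideal gases at 298.15 K, each species at 1 atm. The correction of this step is +19.1 kcal/mol: its reaction energy is -60.3 kcal/mol in electronic energy and -41.2 kcal/mol in free energy. The entropy term alone comes to +14.2 kcal/mol: the product is one molecule where two moved and turned freely, and that motion is now vibration; the rest of the correction, +4.9 kcal/mol, is zero-point energy and thermal enthalpy. Over all 22,021 computed steps in which two molecules become one, whatever their class, none larger than 28 non-hydrogen atoms, around a median of +18.1 kcal/mol, four in five of the corrections lie from +16.1 kcal/mol to +19.7 kcal/mol; so a step of no known class is estimated by its electronic reaction energy plus 18.1 kcal/mol, with 2.0 kcal/mol as the margin. That margin comes from the classes counted, most of them cycloadditions, and does not hold for every class: many steps that join two molecules add only about 15 kcal/mol. Among 45 counted steps of this class the median correction is +19.3 kcal/mol; +18.7 kcal/mol to +20.1 kcal/mol holds four in five; this step's own correction lies inside that range. To estimate the reaction energy in free energy of a further step of this class, add 19.3 kcal/mol to its electronic reaction energy and allow 0.8 kcal/mol (how far that range reaches from its median); a margin here is on the correction alone, not on the reaction energy's own accuracy. On this step, by the count of molecules alone, -60.3 kcal/mol plus 18.1 kcal/mol gives -42.2 kcal/mol, 1.0 kcal/mol from the computed -41.2 kcal/mol: inside the count's margin of 2.0 kcal/mol. The class's rule, worked likewise: -60.3 kcal/mol plus 19.3 kcal/mol gives -41.0 kcal/mol, 0.2 kcal/mol from the computed -41.2 kcal/mol, inside the class's margin of 0.8 kcal/mol; the nearer estimate is the class's.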